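The forecaster's first thought on seeing the structures would be a dipole closing onto an alkene, with both new bonds expected to be made at one transition state. Before retelling the rest, I fix the names: partner A is `[CH:1]#[N+:6][NH-:8]`, which bears C1, N6 and N8, and partner B is `[CH2:9]=[C:3](C)C(=O)N(C)C`, which bears C3 and C9. As drawn, partner A is a chain of three heavy atoms, with C1 at one end and N8 at the other, and N6 between them. Partner B has a carbon-carbon double bond, C9-C3. C9 is a plain methylene end, while C3 carries a methyl group and the dimethylamide group. In the product `CN(C)C(=O)[C@:3]1(C)[CH2:9][CH:1]=[N:6][NH:8]1` a new bond C1-C9 forms and a new bond N8-C3 forms, so a five-membered ring closes in which C3 has four non-hydrogen neighbours.

Now the reasoning toward the barrier. The forecaster reasoned that an unsubstituted dipole of this kind is high in energy and very reactive, so that its intrinsic barrier should be low. It thought that the amide group on the alkene would help an electron flow from the dipole to the alkene, but that it would be a weak helper. The forecaster judged that the methyl group on C3 would push electron density back and would make the approach to C3 harder. The forecaster concluded that these effects should roughly cancel, and it expected a low barrier above the complex.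

On the lengths, the forecaster argued that the unsubstituted end C9 should be the more accessible one for the carbon end of the dipole. It reasoned that a carbon-carbon contact would overlap better at long range, so that C1-C9 should be the shorter of the two forming bonds. The nitrogen end was expected to stay further from the substituted C3.

On the look of the transition state, the forecaster reasoned that the reaction should release a lot of energy, since two sigma bonds would come from pi systems. From that it expected a saddle point before the midpoint of the path.

Now to what the calculation has, starting with geometry. The reacting atoms form a ring of five atoms at the saddle point, and the optimised structure has C1-C9 measuring 2.25 Å at the transition state. The forecast of 2.15 Å for C1-C9 came out 0.10 Å too short, which counts as a hit. For reference, the finished bond appears as C1-C9 measuring 1.51 Å at the product end of the path. The other contact in the same structure shows N8-C3 measuring 2.38 Å at the transition state. On that distance, the forecast of 2.45 Å for N8-C3 came out 0.07 Å too long, which counts as a hit. The finished ring has N8-C3 measuring 1.48 Å at the product end of the path.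

A note on definitions for my later self: the charges are IAO charges and the bond orders are of Wiberg's kind, in the IAO basis, at B3LYP-D3(BJ)/def2-SVP. With those definitions the saddle point carries a C1-C9 bond order of 0.32 at the transition state and an N8-C3 bond order of 0.24. The alkene bond still has a C9-C3 bond order of 1.60. As for progress, the two forming bonds have made 28% of their change in bond order on average. Where the saddle point sits on the path: the blind forecast that the transition state would be early holds: the saddle point is early. Also worth writing down is that along the path the bonds change in one stage, with a synchronicity of 0.89 at the transition state. Charge moves between the partners too: partner A has given up 0.05 e of charge at the transition state.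

Energies last. Convention for these notes: the level is ωB97M-V/def2-TZVP//B3LYP-D3(BJ)/def2-SVP in the gas phase and the energies are given in electronic energy, unless something else is named; a barrier is counted from the complex of the two partners. The whole step comes with a reaction energy of -59.5 kcal/mol in electronic energy between the minima at the two ends of the path at ωB97M-V/def2-TZVP//B3LYP-D3(BJ)/def2-SVP in the gas phase. The climb to the saddle point comes out as a 14.9 kcal/mol barrier in electronic energy above the complex of the two partners at ωB97M-V/def2-TZVP//B3LYP-D3(BJ)/def2-SVP in the gas phase. The blind forecast of 10.0 kcal/mol for the barrier in electronic energy above the complex of the two partners at ωB97M-V/def2-TZVP//B3LYP-D3(BJ)/def2-SVP in the gas phase came out 4.9 kcal/mol too low.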